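The groups at the reacting atoms can be read from the reaction as drawn: `O=C[C:8]#[N+:4][S-:7].CC(C)(C)C(=O)[CH:9]=[CH2:3]>>CC(C)(C)C(=O)[C@@H:9]1[C:8](C=O)=[N:4][S:7][CH2:3]1`. One reactant, `O=C[C:8]#[N+:4][S-:7]`, is an unbranched chain. A formyl group sits on C8, C8 is triply bonded to N4, and N4 is bonded to the terminal atom S7. N4 carries a positive formal charge and S7 a negative one, and neither of these two atoms bears a substituent. The other reactant, `CC(C)(C)C(=O)[CH:9]=[CH2:3]`, is a ketone with a tert-butyl group on one side of its carbonyl and a vinyl group on the other. C9 is the inner carbon of that vinyl group: it bears the ketone carbonyl and one hydrogen, and the tert-butyl group stands one atom further out. C3 is the terminal methylene, with two hydrogens and no other group, and it is joined to C9 by a double bond. The step drawn here, read from left to right, is a 1,3-dipolar cycloaddition of a nitrile sulfide to an alkene.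

Two bonds form between the reactants. C8-C9 forms between the carbon bearing the formyl group and the carbon bearing the ketone carbonyl. S7-C3 forms between the sulfur and the methylene end of the alkene. In the same step, C8-N4 drops to a double bond from the triple bond drawn in the reactant, and C9-C3 drops to a single bond. Every atom of both reactants stays in the product, `CC(C)(C)C(=O)[C@@H:9]1[C:8](C=O)=[N:4][S:7][CH2:3]1`. That product holds a five-membered ring, which runs from C9 through C8, N4, S7 and C3 and back to C9. The formal charges drawn on N4 and S7 are absent from it. C8 is now a ring carbon with the formyl group still on it, double-bonded to N4. C9 is a ring carbon that keeps its hydrogen and the ketone carbonyl, and it is drawn with a defined configuration. C3 is a ring methylene bonded to S7. The formyl group and the ketone carbonyl thus stand on neighbouring ring carbons, and the sulfur stands next to the methylene.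

At B3LYP-D3(BJ)/def2-SVP in the gas phase: electronic energies, counted from the complex of the two partners; a bond's progress is the share made of its change in Wiberg bond order between the path's two ends. 7.9 kcal/mol is the barrier, -33.2 kcal/mol the reaction energy. The saddle point in numbers: C8-C9 2.26 Å (bond order 0.26) and S7-C3 2.66 Å (bond order 0.30). At the saddle point the two forming bonds have come 28% of their way on the mean; its class, 410 steps computed alike, has a median of 27%, with eight of ten from 22% to 32%: this step lies inside that span. Cut in two at their median reaction energy, -33.6 kcal/mol, these steps part so: the more downhill half has its saddle points at a median of 26%, the other half at 29%: in this class the bonds have come less far at the saddle points of the more downhill steps; this step is of the less downhill half. Beside two other classes computed alike, from the most downhill on, each with its median reaction energy and the median of how far the bonds have come at its saddle points: this step's own class, 410 steps: -33.6 kcal/mol, 27%; 342 steps of the kind a [2+2] cycloaddition of a ketene with a carbonyl compound to a beta-lactone: -30.7 kcal/mol, 34%; 210 steps of the kind an electrocyclic ring opening of a cyclobutene: -9.5 kcal/mol, 45%. Within 5 points of the median of this step's class: there lie eight of ten or more of its steps, and so much a next step of the class has to allow for; less far the more downhill that next step is. This step's reaction energy is better taken from ωB97M-V/def2-TZVP, which on the same geometries gives -44.3 kcal/mol. At ωB97M-V/def2-TZVP the median reaction energy for this step's class would be about -44 kcal/mol in place of -33.6 kcal/mol.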